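`c1(Sc2ccc(cc2)N(C)C(=O)C[N:7](CC)CC)ccccc1.c1c([CH2:4][Br:3])ccc(c1)F`

Notes to self on this step. In the substrate, N7 is a tertiary amine nitrogen with two ethyl groups and a methylene, and that methylene is joined to an amide carbonyl. The amide nitrogen carries a methyl group and an aryl ring with a phenylthio group on it. In the fluorobenzyl bromide, C4 is a methylene joined to Br3 and to a benzene ring with fluorine in the para position.

The step as drawn: `c1(Sc2ccc(cc2)N(C)C(=O)C[N:7](CC)CC)ccccc1.c1c([CH2:4][Br:3])ccc(c1)F>>c1cc([CH2:4][N+:7](CC(N(C)c2ccc(cc2)Sc2ccccc2)=O)(CC)CC)ccc1F.[Br-:3]`

Two bonds change: N7-C4 forms and C4-Br3 breaks. In the products, N7 has four carbon groups and a positive charge, and Br3 is bromide. What happens here is an SN2 attack on an alkyl halide by a tertiary amine.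

What would one expect from the structures alone? The forecaster reasoned that nothing outside the two partners would stabilise the separating charge, which should raise the barrier. It expected the benzylic position and a good leaving group to help. It reasoned that the three carbon groups on N7 would hamper the approach, and that the amide carbonyl would weaken the nucleophilicity of N7. Weak contacts between the departing bromide and acidic hydrogens should trim the barrier slightly. The forecaster expected C4-Br3 to be stretched well beyond its normal length, with substantial ionisation. It reasoned that N7-C4 would stay clearly longer than a finished ammonium bond, since benzylic transition states should be loose.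

Now the saddle point. GFN2-xTB provided the Wiberg bond orders and the charges. The optimised structure shows lengths of 2.07 Å for N7-C4 and 2.57 Å for C4-Br3 in the transition structure. For the forming bond, the forecast of 2.08 Å for N7-C4 ended up 0.01 Å too long. The forecast of 2.48 Å for C4-Br3 turned out 0.09 Å too short. The two bonds carry a bond order of 0.32 for N7-C4 and a bond order of 0.46 for C4-Br3. The three reacting atoms stand with N7-C4-Br3 at 161° in the transition structure.

Which partner gives charge to which? The substrate has given up charge at the transition state, and the fluorobenzyl bromide has taken up charge at the saddle point.

How high is the step? Gas-phase free energy (298 K and 1 atm, low modes treated after Grimme) is meant, measured from the complex of the two partners, save where noted. OrbMol v2 (a neural network potential) yielded both energies and geometries. The computation returns a barrier of 25.9 kcal/mol. The blind forecast of 18.0 kcal/mol for the barrier was 7.9 kcal/mol too low. The path was followed from a single initial conformer. The potential imitates ωB97M-V/def2-TZVPD.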